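`C=CC[N:7]=[N+:2]=[N-:5].NC(=O)[CH:8]=[CH2:1]`

Student: A paper quotes one barrier for the addition of allyl azide to acrylamide, so how high is that barrier once the level of theory is named?

Tutor: Start with the ring of atoms in which the bonds change. At the saddle point the reacting atoms form a ring of five atoms: N7, N2 and N5 from the azide, C8 and C1 from the alkene. The labels can be read in the whole reaction, `C=CC[N:7]=[N+:2]=[N-:5].NC(=O)[CH:8]=[CH2:1]>>C=CC[N:7]1[N:2]=[N:5][CH2:1][C@@H:8]1C(N)=O`.

The azide is `C=CC[N:7]=[N+:2]=[N-:5]`. N7 carries the allyl group, N2 is the middle nitrogen with the formal positive charge, and N5 is the terminal nitrogen with the formal negative charge. The alkene is `NC(=O)[CH:8]=[CH2:1]`. C8 bears the amide group and C1 is the methylene end.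

Two bonds form. N7-C8 forms between the substituted nitrogen and the carbon that bears the amide group. N5-C1 forms between the terminal nitrogen and the methylene end. Inside the alkene, C8-C1 drops to a single bond. Inside the azide, N7-N2 drops to a single bond as well. The formal charges on N2 and N5 are gone in `C=CC[N:7]1[N:2]=[N:5][CH2:1][C@@H:8]1C(N)=O`, and C8 has become a stereocentre. In the shape found for the transition state, the amide carbonyl group is s-trans to the reacting C8-C1 double bond.

Now the energies. The saddle point and the minima on both sides were optimised at B3LYP-D3(BJ)/def2-SVP, and every other level is a single point on those geometries. One convention before any number: energies are given in electronic energy at B3LYP-D3(BJ)/def2-SVP in the gas phase, unless something else is named, and a barrier is counted from the separated molecules. How high is the climb at the geometry's own level? The optimisation itself yields an 11.0 kcal/mol barrier in electronic energy above the separated molecules at B3LYP-D3(BJ)/def2-SVP in the gas phase.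

What do the other levels make of this same saddle point? Take them by name, one after another. In the calculation there is a 17.4 kcal/mol barrier in electronic energy above the separated molecules at M06-2X/6-311+G(d,p)//B3LYP-D3(BJ)/def2-SVP in the gas phase. Next stands a 20.3 kcal/mol barrier in electronic energy above the separated molecules at M06-2X/def2-TZVP//B3LYP-D3(BJ)/def2-SVP in the gas phase. Then comes an 18.6 kcal/mol barrier in electronic energy above the separated molecules at ωB97M-V/def2-TZVP//B3LYP-D3(BJ)/def2-SVP in the gas phase. The remaining single point has an 18.0 kcal/mol barrier in electronic energy above the separated molecules at ωB97X-D/6-311+G(d,p)//B3LYP-D3(BJ)/def2-SVP in the gas phase.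

The reaction energies take the same order. For the geometry's own level the result is a reaction energy of -30.0 kcal/mol in electronic energy between the separate, relaxed molecules of the two sides at B3LYP-D3(BJ)/def2-SVP in the gas phase. The single points give a reaction energy of -33.4 kcal/mol in electronic energy between the separate, relaxed molecules of the two sides at M06-2X/6-311+G(d,p)//B3LYP-D3(BJ)/def2-SVP in the gas phase and a reaction energy of -29.7 kcal/mol in electronic energy between the separate, relaxed molecules of the two sides at M06-2X/def2-TZVP//B3LYP-D3(BJ)/def2-SVP in the gas phase. The other two levels have a reaction energy of -32.7 kcal/mol in electronic energy between the separate, relaxed molecules of the two sides at ωB97M-V/def2-TZVP//B3LYP-D3(BJ)/def2-SVP in the gas phase and a reaction energy of -33.7 kcal/mol in electronic energy between the separate, relaxed molecules of the two sides at ωB97X-D/6-311+G(d,p)//B3LYP-D3(BJ)/def2-SVP in the gas phase.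

How does each barrier stand against the geometry's own level? Set against B3LYP-D3(BJ)/def2-SVP, M06-2X/6-311+G(d,p)//B3LYP-D3(BJ)/def2-SVP raises the barrier, counted from the separated molecules, by 6.4 kcal/mol, both in electronic energy in the gas phase. Set against B3LYP-D3(BJ)/def2-SVP, M06-2X/def2-TZVP//B3LYP-D3(BJ)/def2-SVP raises the barrier, counted from the separated molecules, by 9.3 kcal/mol, both in electronic energy in the gas phase. Set against B3LYP-D3(BJ)/def2-SVP, ωB97M-V/def2-TZVP//B3LYP-D3(BJ)/def2-SVP raises the barrier, counted from the separated molecules, by 7.7 kcal/mol, both in electronic energy in the gas phase. Set against B3LYP-D3(BJ)/def2-SVP, ωB97X-D/6-311+G(d,p)//B3LYP-D3(BJ)/def2-SVP raises the barrier, counted from the separated molecules, by 7.1 kcal/mol, both in electronic energy in the gas phase.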